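`[Cl:1][C:3][Cl:2].CC(C)[C:6]#[CH:5]`

Two bonds have to be made, C3-C5 and C3-C6, and none has to be broken outright: `[Cl:1][C:3][Cl:2].CC(C)[C:6]#[CH:5]>>CC(C)[C:6]1=[CH:5][C@:3]1([Cl:1])[Cl:2]`. The step drawn here, read from left to right, is an addition of a singlet carbene to an alkyne (a cyclopropene forms).

Note to self, partner by partner. The left one, `[Cl:1][C:3][Cl:2]`, is dichlorocarbene: a single carbon, C3, with two neighbours as drawn, Cl1 and Cl2, with no hydrogen and no formal charge anywhere. The right one, `[CH:5]#[C:6]C(C)C`, is a terminal alkyne, isopropylacetylene. Its triple bond runs between C5 and C6. C5 is the chain end and carries one hydrogen. C6 is the inner alkyne carbon and carries the isopropyl group, whose central carbon bears two methyl groups and one hydrogen. The two alkyne carbons are different, but C3 gets bonded to both of them, so there is no question of which end it goes to: one constitution comes out. C5-C6 drops to a double bond in the same step. Neighbour count, worth keeping: C3 goes from two to four, and C5 and C6 each go from two to three. Cl1 and Cl2 stay on C3, drawn single on both sides of the arrow, and the isopropyl group and the hydrogen on C5 take no part in the drawn change. New in `CC(C)[C:6]1=[CH:5][C:3]1([Cl:1])[Cl:2]`: a three-membered ring of C3, C5 and C6, with its double bond between C5 and C6, and C3 now a ring carbon bearing both chlorines. Those two chlorines are the same element, so the plain structure has no stereocentre at C3, whatever mark the labelled drawing carries there.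

The geometries come from B3LYP-D3(BJ)/def2-SVP; the barriers, electronic energies in the gas phase, count from the complex of the two partners. A complex of the two molecules lies 5.1 kcal/mol below them at B3LYP-D3(BJ)/def2-SVP, and the saddle point 2.2 kcal/mol below them: counted from the separated molecules the barrier would be negative, so the barriers here count from the complex. Keep basis-set superposition in mind: with a double-zeta basis, partners that sit close use each other's basis functions, so the complex and the saddle point both come out a few kcal/mol too low relative to the separated molecules. 2.9 kcal/mol at B3LYP-D3(BJ)/def2-SVP, 5.9 kcal/mol at ωB97M-V/def2-TZVP: this step's barrier moves by +3.0 kcal/mol between the two. Among the 111 steps of its class computed alike the median move is +3.5 kcal/mol; between +2.4 kcal/mol and +5.5 kcal/mol lie eight of ten: this step lies inside that span. The barrier at B3LYP-D3(BJ)/def2-SVP with the class's median added came within 2.0 kcal/mol of the barrier at ωB97M-V/def2-TZVP in eight of ten or more of these steps: allow for as much on a next step of the class. This step's own sum, 6.4 kcal/mol, misses its barrier at ωB97M-V/def2-TZVP by 0.5 kcal/mol: within the allowance; with nothing added the two barriers lie 3.0 kcal/mol apart; this step is one of the 111 steps counted.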